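What did the forecaster think on seeing the reactant `C=[C:1]([C:4](N)=O)/[CH:2]=[CH:8]/N` beside the product `C=[C:1]=[CH:2][CH:8](N)[C:4](N)=O`? The forecaster pictured a shift of the carboxamide group along the carbon chain. It reasoned that the migrating carbon would have to bridge two positions at once, and that the pi system would be twisted out of conjugation.

What do the drawn structures themselves say? In the reactant C4, the carbonyl carbon of the amide, is bonded to C1. In the product it is bonded to C8, the carbon that bears the amino group. C4-C1 breaks and C4-C8 forms. C1-C2 rises to a double bond, and C2-C8 drops to a single bond. The reacting atoms C1, C2, C8 and C4 form a ring of four atoms at the transition state.

What height did the forecaster reason toward? The forecaster argued that the amino group would lend its carbon nucleophilic character (a mistake, as in an enamine the nucleophilic carbon is the far one, here C2), and that this supposed push-pull polarisation should make the shift cheaper than a shift with no such substituents. The forecaster thought the amide carbonyl a poor electrophile because its own nitrogen would donate into it. It reasoned that the product would give up its conjugation. The forecaster concluded that the barrier should nevertheless be costly.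

What shape did the forecaster reason toward? The forecaster reasoned that one migrating carbon spanning a short bridge should sit roughly equidistant from its old and its new partner. The forecaster expected a central transition state, with the breaking bond marginally the longer of the two.

What geometry does the calculation give at the saddle point? It shows C4-C8 at 2.11 Å and C4-C1 at 2.03 Å at the transition state. The guess that the breaking bond would be the longer of the two did not hold.

How far have the bonds changed there? A word on terms: by bond order is meant the Wiberg bond order in the IAO basis, by charge the IAO charge, at B3LYP-D3(BJ)/def2-SVP on the data set's geometries. The calculation gives C4-C8 with a bond order of 0.36 at the transition state and C4-C1 with a bond order of 0.41. In the chain it gives C1-C2 with a bond order of 1.64 and C2-C8 with a bond order of 1.19. On each bond's share: C4-C8 has made 39% of its change in bond order, and C4-C1 has made 56% of its change in bond order. For the pair, on average the two forming and breaking bonds stand at 48% of their change in bond order. The calculation also gives a synchronicity of 0.82 at the transition state.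

Where does the charge sit? The calculation gives C4 with a charge of 0.34 e at the transition state, C1 with a charge of 0.00 e and C8 with a charge of 0.01 e.

How high is the barrier? On the convention: unless something else is named, an energy here is an electronic energy at B3LYP-D3/TZVP in the gas phase, and a barrier is counted from the reactant as the data set optimised it on its own. The RGD1 data set reports no path followed from this saddle point at a DFT level; it assigned the saddle point to this reaction with a trained classifier; the energies, at B3LYP-D3/TZVP, are the set's own, and the bond orders and charges are ours, at B3LYP-D3(BJ)/def2-SVP on the set's geometries. The calculation gives a barrier of 79.4 kcal/mol in electronic energy at B3LYP-D3/TZVP in the gas phase (above the reactant as the data set optimised it on its own). For the two sides it gives a reaction energy of 17.7 kcal/mol in electronic energy at B3LYP-D3/TZVP in the gas phase (between the molecules of the two sides, each as the data set optimised it on its own). For the way back it gives a reverse barrier of 61.7 kcal/mol in electronic energy at B3LYP-D3/TZVP in the gas phase (above the product as the data set optimised it on its own).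

What became of each item? On the forming bond: the blind forecast of 2.02 Å for C4-C8 at the transition state came out 0.09 Å too short, which counts as a hit. On the breaking bond: the forecast of 2.08 Å for C4-C1 came out 0.05 Å too long, which counts as a hit. On the position of the transition state: the blind forecast that the transition state would be central holds: the transition state is central. On the barrier: the blind forecast of 34.0 kcal/mol for the barrier in electronic energy at B3LYP-D3/TZVP in the gas phase (above the reactant as the data set optimised it on its own) came out 45.4 kcal/mol too low.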